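`C[CH2:6]C.N[NH:9][CH:4]=O`

Two methyl groups sit on C6 of propane, beside H6 and one other hydrogen; in formylhydrazine N9 carries an amino group and one hydrogen, and C4 carries the carbonyl oxygen and one hydrogen: `C[CH2:6]C.N[NH:9][CH:4]=O>>C[CH:6](C)[CH:4]=O.N[NH2:9]`. A carbon-carbon bond forms, a hydrogen-nitrogen bond forms, a carbon-hydrogen bond breaks and a carbon-nitrogen bond breaks: this step and the other members of its class, steps that start from two molecules, taken from a public data set and computed anew, share this pattern of bonds. For the class it counts which bonds change and which of them share an atom, nothing else in the molecules; no member has more than 10 non-hydrogen atoms.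

C6 is the middle carbon of the chain, with four single bonds and a carbon on either side. C4 is a carbonyl carbon, double-bonded to its oxygen, and its single bond to N9 is the amide link of formylhydrazine. N9 has three single bonds, to the amino nitrogen, to C4 and to its hydrogen. Both molecules are neutral as drawn. Four bonds change in one step: C6-H6 breaks and H6-N9 forms, N9-C4 breaks and C6-C4 forms. H6 lies between C6 and N9 in this set of bonds, C4 between N9 and C6, and at the saddle point the reacting atoms C6, H6, N9 and C4 form a ring of four atoms. The new bonds give isobutyraldehyde, where C6 bears the formyl carbon C4 in place of H6, and hydrazine, where N9 bears the former H6 in place of C4.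

In this class two molecules meet at the saddle point; its barriers here are measured from the separated molecules, at B3LYP-D3(BJ)/def2-SVP, on that level's own geometries and harmonic frequencies, each gas ideal at 1 atm, 298.15 K. A free energy of activation holds more than the electronic barrier: the changes in zero-point energy and thermal enthalpy, and the entropy change times minus the temperature. A correction of +9.7 kcal/mol leads from this step's barrier of 74.3 kcal/mol in electronic energy to 84.0 kcal/mol in free energy. Two molecules become one unit at the saddle point, so free motion turns into vibration: the entropy term alone comes to +12.3 kcal/mol. 130 steps of the class are counted: their median correction is +9.7 kcal/mol, and four of five run from +8.3 kcal/mol to +11.2 kcal/mol; this step's correction lies inside that range. With only the electronic barrier of a further step in hand: add 9.7 kcal/mol, keep 1.5 kcal/mol as margin; at least four of five counted steps lay inside. 74.3 kcal/mol plus 9.7 kcal/mol makes 84.0 kcal/mol; computed: 84.0 kcal/mol; the gap, 0.0 kcal/mol, lies inside the margin.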